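In `N#C[C:4]([O:7][CH2:6][CH:9]=[CH2:2])=[S:3]>>N#C[C:4](=[O:7])[S:3][CH2:2][CH:9]=[CH2:6]`, S3-C2 forms. In the same step, O7-C6 breaks. As drawn, from left to right, this step is a concerted [3,3] rearrangement of an O-allylic thiono compound to the S-allylic thiolo compound.

In the reactant, C4 is a thiocarbonyl carbon with three neighbours: S3 through a double bond, O7 through a single bond, and the carbon of the cyano group through a single bond. O7 links C4 to an allyl chain whose atoms run C6, C9, C2. C6 is a methylene carbon bound to O7, C9 is a methine carbon, and C2 is the terminal methylene carbon, joined to C9 by the double bond of the chain.

The product holds these atoms in a new arrangement. C4 is now a carbonyl carbon, doubly bonded to O7 and singly bonded to S3, and it still carries the cyano group. S3 is bound to C2, which is now the methylene carbon attached to the heteroatom; C6 is now the terminal methylene carbon, and the double bond of the chain lies between C9 and C6. S3 starts as a terminal atom, bound to C4 alone, and ends with two neighbours, C4 and C2. O7 goes the other way: it has two neighbours, C4 and C6, in the reactant, and C4 alone in the product. The chain keeps its atom sequence C6, C9, C2 and changes the end by which it is attached.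

The drawings also differ in bonds that neither form nor break. At the carbon bearing the cyano group, C4-O7 rises to a double bond and S3-C4 drops to a single bond. Along the chain, C6-C9 rises to a double bond and C9-C2 drops to a single bond.

The one group other than hydrogen on the reacting atoms is the cyano group on C4. C6 and C2 each carry two hydrogens, C9 carries one, and C4, S3 and O7 carry none. At the saddle point the reacting atoms S3, C4, O7, C6, C9 and C2 form a ring of six atoms with a boat shape, lying roughly as in the boat form of cyclohexane.

Counted from the minimum at the reactant end of the path, the energies are electronic, at B3LYP-D3(BJ)/def2-SVP in the gas phase; how far a bond has come is measured by the share made of its change in Wiberg bond order from end to end of the path. 25.7 kcal/mol is the barrier, -9.8 kcal/mol the reaction energy. The saddle point in numbers: S3-C2 2.60 Å (bond order 0.29) and O7-C6 1.93 Å (bond order 0.40). 42%: so far, on the mean, the two forming and breaking bonds have come at the saddle point; over 205 steps of the class, computed alike, the median is 42%, and the middle eight tenths run from 40% to 44%: this step lies inside that span. Of these steps the half with a reaction energy of -11.7 kcal/mol or under has its saddle points at a median of 41%, the other half at 43%: 2 points apart, the more downhill half the less far along, but step by step the tie is weak (a correlation of +0.47 between reaction energy and progress; under +0.50): in this class the two halves do not part clearly; this step is of the less downhill half. Three classes computed alike, in the order of their median reaction energies, each with that median and with the median of how far the bonds have come at its saddle points: 277 steps of the kind a 1,3-dipolar cycloaddition of a diazo compound to an alkyne: -44.4 kcal/mol, 26%; this step's own class, 205 steps: -11.7 kcal/mol, 42%; 92 steps of the kind an uncatalysed transfer of two hydrogens from an alcohol to an imine: +4.0 kcal/mol, 51%. In 0 of every 100 steps of this step's class the bond that stands in S3-C2's place is further along at the saddle point than the one in O7-C6's, in 77 the other way round; in 23 the two are level or no call can be made; in this step O7-C6 is the further along. Eight of ten or more of the steps of this step's class keep within 2 points of its median; allow for as much on a next step of the class.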